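Start at the reactant end of the path, with the two partners and the ring they turn into: `C[C:1](=[O:5])[C:3](c1ccccn1)=[C:4]=[O:6].CO[C:9]#[CH:7]>>CO[c:9]1[c:4](=[O:6])[c:3](-c2ccccn2)[c:1](C)[o:5][cH:7]1`.

The step drawn here, read from left to right, is a [4+2] cycloaddition of an alpha-oxoketene with an alkyne to a 4H-pyran-4-one.

Take the ketene `C[C:1](=[O:5])[C:3](=[C:4]=[O:6])c1ccccn1` group by group. C3 carries a pyridine ring and an acetyl group, and the carbonyl carbon of that acetyl group is C1, with its oxygen O5 and its methyl group. C3 is double-bonded to C4, and C4 is double-bonded to O6. The alkyne `[CH:7]#[C:9]OC` is a small partner: C9 carries a methoxy group and C7 carries a hydrogen.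

Two bonds form, O5-C7 and C4-C9. The acetyl oxygen joins the alkyne carbon that bears the hydrogen, and the ketene carbon joins the alkyne carbon that bears the methoxy group, so a ring closes. Read round it from the oxygen: O5, C1, C3, C4, C9, C7, and back to O5. The product `COc1coc(C)c(-c2ccccn2)c1=O` has a six-membered ring.

The drawing also asks for changes inside the old skeleton. O5-C1 drops to a single bond, C1-C3 rises to a double bond and C3-C4 drops to a single bond. C7-C9, a triple bond in the alkyne, is drawn as a double bond in the ring. The pyridine ring stays on C3, the methyl group stays on C1 and the methoxy group stays on C9. O6 stays outside the ring, on C4, and C7 keeps its hydrogen.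

Reading the drawings alone leaves open how high the step climbs and how far the new bonds have come at the top. What follows is electronic energy at B3LYP-D3(BJ)/def2-SVP in the gas phase wherever nothing else is named, with each barrier counted from the complex of the two partners. Bond orders are Wiberg bond orders in the IAO basis and charges are IAO charges.

Look at the gaps O5-C7 and C4-C9. 25% into the stretch of the path in which the bonds change, the electronic energy at B3LYP-D3(BJ)/def2-SVP in the gas phase stands at 23.6 kcal/mol above the complex of the two partners; O5-C7 is 2.25 Å long (bond order 0.14), C4-C9 is 2.10 Å long (0.27).

Where does the transition state lie? The transition state comes at 31% of the stretch of the path in which the bonds change.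

How high is the climb? The climb comes out as a barrier of 24.1 kcal/mol in electronic energy above the complex of the two partners at B3LYP-D3(BJ)/def2-SVP in the gas phase, next to a barrier of 29.7 kcal/mol in electronic energy above the complex of the two partners at ωB97M-V/def2-TZVP//B3LYP-D3(BJ)/def2-SVP in the gas phase.

How far have the two forming bonds come at the transition state? The two forming bonds have made 26% of their change in bond order at the transition state, on average: by that measure (under 40% early, over 60% late) it is early; where it lies on the way, in per cent of the stretch, is another measure. The path runs in one stage.

Now look again at O5-C7 and C4-C9. 99% into the stretch of the path in which the bonds change, the electronic energy at B3LYP-D3(BJ)/def2-SVP in the gas phase stands at 33.6 kcal/mol below the complex of the two partners; O5-C7 is 1.40 Å long (bond order 1.01), C4-C9 is 1.49 Å long (0.97).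

The point at 99% of that stretch is not the path's end: its energy stands 28.8 kcal/mol above the minimum at the product end of the path. The calculation gives a reaction energy of -62.4 kcal/mol in electronic energy between the minima at the two ends of the path at B3LYP-D3(BJ)/def2-SVP in the gas phase.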